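In `CCC/[CH:4]=[CH:1]\[O:6][CH2:2][C:5]#[CH:3]>>CCC[C@H:4]([CH:3]=[C:5]=[CH2:2])[CH:1]=[O:6]`, the bond to be made is C4-C3 and the bond to be broken is O6-C2.

The step drawn here, read from left to right, is a propargyl Claisen-type [3,3]-sigmatropic rearrangement to an allene.

What is the molecule on the left? It is an ether in which O6 joins the alkene carbon C1 to the methylene carbon C2. C1 is double-bonded to C4, which carries a propyl chain, and that chain stands cis to O6 as drawn. C2 is bonded to C5, and C5 is triple-bonded to the terminal carbon C3, which bears one hydrogen.

What is the molecule on the right? It is an aldehyde with an allene on its neighbouring carbon. C4 bears one hydrogen, the propyl chain, C1 and C3, and is a stereocentre as drawn. C1 is the aldehyde carbon, and C3, C5 and C2 make up the allene, with C2 as its methylene end.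

What becomes of the other bonds? C1-O6 rises to a double bond, and C4-C1 drops to a single bond. C2-C5 rises to a double bond, and the triple bond C5-C3 becomes a double bond.

The comparison is of electronic energies in the gas phase; the geometries come from B3LYP-D3(BJ)/def2-SVP and stay the same at both levels; by reaction energy is meant the difference between the reactant and the product, each at its lowest located minimum.

The reaction energy of this step is -20.4 kcal/mol at M06-2X/def2-TZVP, -23.1 kcal/mol at ωB97M-V/def2-TZVP: the reaction energy shifts by -2.7 kcal/mol.

Over 197 counted steps of this class, the shift has its median at -3.1 kcal/mol; -3.8 kcal/mol to -2.7 kcal/mol holds eight of ten; among those counted, this step lies at the upper end of that span.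

With a further step of this class in hand, the class's rule gives its reaction energy at ωB97M-V/def2-TZVP as the one at M06-2X/def2-TZVP less 3.1 kcal/mol, allowing 0.7 kcal/mol, as far as that span reaches from the median; the margin is on the shift between the two levels alone, not on how accurate either level is.

On this step: -20.4 kcal/mol less 3.1 kcal/mol gives -23.5 kcal/mol; the calculation at ωB97M-V/def2-TZVP has -23.1 kcal/mol; 0.4 kcal/mol apart, inside the margin.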